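How high is the barrier for the step `CC(C)[C@@H:5](C(=O)N(C)C)[C:3](=O)[N:1]=[N+:8]=[N-:2]>>CC(C)[C@@H:5](C(=O)N(C)C)[N:1]=[C:3]=O.[N:8]#[N:2]`, and what does its transition state look like?

On seeing these structures the forecaster thought that N8 and N2 would leave N1 as dinitrogen while C5 would move across from C3 to N1, all in a single transition state.

Before following that reasoning, read the drawing with care. On the left, C3 is a carbonyl carbon. It carries the nitrogen chain N1, N8, N2 on one side and C5 on the other. C5 bears an isopropyl group and a dimethylamide group. On the right, C5 is bonded to N1, C3 is the central carbon of an isocyanate, and N8 and N2 stand apart as a separate molecule. So C5-N1 forms, C5-C3 breaks, N1-N8 breaks, C3-N1 rises to a double bond and N8-N2 rises to a triple bond.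

The step drawn here, read from left to right, is a Curtius rearrangement.

Now the height of the barrier, as seen from the structures alone. The forecaster reasoned that branching at C5 would help because that carbon could stabilize partial positive character on the bridging atom. It also expected the amide group on C5 to pull the other way and to slow the shift somewhat. The forecaster concluded that the secondary migrating carbon would reduce the barrier somewhat on balance.

The geometry came next. The forecaster expected loss of dinitrogen to lead, with N1-N8 strongly stretched but short of full separation. It pictured C5 bridging between C3 and N1, with C5-N1 only partly formed. The forecaster reasoned that the leaving bond and the forming bond would have come about equally far. It concluded that the transition state would be central.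

Now we can turn to the calculation, and the energy comes first. The level is ωB97M-V/def2-TZVP//B3LYP-D3(BJ)/def2-SVP in the gas phase and the energies are given in electronic energy, unless something else is named; a barrier is counted from the minimum at the reactant end of the path. Keeping the structures of the saddle point and of the minima on both sides as B3LYP-D3(BJ)/def2-SVP gave them, the barrier in electronic energy above the minimum at the reactant end of the path in the gas phase is 36.8 kcal/mol at B3LYP-D3(BJ)/def2-SVP, 31.5 kcal/mol at B3LYP-D3(BJ)/def2-TZVP, 36.5 kcal/mol at PBE0-D3(BJ)/def2-TZVP, 34.3 kcal/mol at ωB97X-D/def2-TZVP and 28.8 kcal/mol at ωB97M-V/def2-TZVP. The blind forecast of 27.0 kcal/mol for the barrier in electronic energy above the minimum at the reactant end of the path at ωB97M-V/def2-TZVP//B3LYP-D3(BJ)/def2-SVP in the gas phase came out 1.8 kcal/mol too low, which counts as a hit.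

From one end of the path to the other, the calculation gives a -55.9 kcal/mol reaction energy in electronic energy between the minima at the two ends of the path at ωB97M-V/def2-TZVP//B3LYP-D3(BJ)/def2-SVP in the gas phase.

Let us go back to the top of the climb and look at the atoms there, beginning with the bond to the leaving nitrogen. The optimised structures carry an N1-N8 distance of 1.24 Å at the reactant end of the path and an N1-N8 distance of 1.81 Å at the transition state. The forecast of 1.62 Å for N1-N8 came out 0.19 Å too short.

Take the new bond next. Here the structures have a C5-N1 distance of 1.44 Å at the product end of the path and a C5-N1 distance of 2.21 Å at the transition state. The forecast of 2.05 Å for C5-N1 came out 0.16 Å too short.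

The old bond to the carbonyl carbon remains, and for it the computed path has a C5-C3 distance of 1.52 Å at the reactant end of the path and a C5-C3 distance of 1.62 Å at the transition state.

Distances are one measure, and electrons give another. By bond order is meant the Wiberg bond order in the IAO basis, by charge the IAO charge, at B3LYP-D3(BJ)/def2-SVP. The nitrogen that departs carries 0.36 e on N8 at the reactant end of the path and 0.14 e on N8 at the transition state. At the saddle point the computed structure has an N1-N8 bond order of 0.47 and a C5-N1 bond order of 0.16.

So how far has each bond come? N1-N8 has covered 68% of the way to its product bond order, while C5-N1 has covered 16% of the way to its product bond order. The leaving bond is thus well ahead of the forming bond, against the guess that the two would have come about equally far. C5-C3 has covered 24% of the way to its product bond order. On average the three forming and breaking bonds stand at 36% of their change in bond order. The blind forecast that the transition state would be central does not hold: the transition state is early.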